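At the reactant end of the path there are two molecules: a six-membered ring with three nitrogens and an ester group, `COC(=O)c1nccnn1`, and the alkene `C=C(C)C`. With labels on the reacting atoms, the step as drawn is `COC(=O)[c:11]1[n:1][cH:4][cH:7][n:6][n:10]1.C[C:3](C)=[CH2:8]>>COC(=O)[C@@:11]12[N:1]=[CH:4][C@@H:7]([N:6]=[N:10]1)[C:3](C)(C)[CH2:8]2`. The step drawn here, read from left to right, is a Diels-Alder reaction of an azine with an alkene.

Walk round the ring and you meet C11, N1, C4, C7, N6 and N10 in turn. C11 carries the ester group, and C4 and C7 carry one hydrogen each. C11 and C7 stand opposite each other in the ring, and those are the two atoms that take on the alkene. On the alkene, C3 carries two methyl groups and C8 is the methylene end. The drawing pairs them up this way: C11-C8 forms, and C7-C3 forms. That gives `COC(=O)[C@@:11]12[CH2:8][C:3](C)(C)[C@@H:7]([CH:4]=[N:1]1)[N:6]=[N:10]2`, a bridged ring system in which C11 and C7 are tied by three bridges of two atoms each: C8-C3, N1-C4 and N10-N6. The ester group stays on C11 through the whole step, and the methyl groups stay on C3.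

In what follows, bond orders are Wiberg bond orders in the IAO basis. C8-C3 drops to a single bond, while N10-N6 and N1-C4 each rise to a double bond. C11-N10, N6-C7, C11-N1 and C4-C7 each drop to a single bond. As drawn, no bond breaks outright, and every ring atom keeps its old neighbours.

Now for the energies: the level is B3LYP-D3(BJ)/def2-SVP in the gas phase and the energies are given in electronic energy, unless something else is named; a barrier is counted from the complex of the two partners. Start with the two gaps that have to close, C11-C8 and C7-C3. At 4% of the stretch of the path in which the bonds change the electronic energy at B3LYP-D3(BJ)/def2-SVP in the gas phase is 9.9 kcal/mol above the complex of the two partners, with C11-C8 at 2.57 Å (bond order 0.06), C7-C3 at 2.70 Å (0.05).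

Where does the transition state lie? The transition state comes at 53% of the stretch of the path in which the bonds change. How high does it stand? The calculation has a barrier of 22.5 kcal/mol in electronic energy above the complex of the two partners at B3LYP-D3(BJ)/def2-SVP in the gas phase, next to a barrier of 23.8 kcal/mol in electronic energy above the complex of the two partners at ωB97M-V/def2-TZVP//B3LYP-D3(BJ)/def2-SVP in the gas phase. How far have the two forming bonds come at that point? At the transition state the two forming bonds stand, on average, at 42% of their change in bond order; under 40% counts as early and over 60% as late, so it is central; the per cent of the stretch measures something else, the place on the way. Along the path the bonds change in one stage.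

Back to C11-C8 and C7-C3 once more. At 98% of the stretch of the path in which the bonds change the electronic energy at B3LYP-D3(BJ)/def2-SVP in the gas phase is 1.9 kcal/mol below the complex of the two partners, with C11-C8 at 1.64 Å (bond order 0.89), C7-C3 at 1.70 Å (0.85). The point at 98% of that stretch is not the path's end: its energy stands 4.8 kcal/mol above the minimum at the product end of the path. The step as a whole has a reaction energy in electronic energy between the minima at the two ends of the path at B3LYP-D3(BJ)/def2-SVP in the gas phase that comes to -6.7 kcal/mol. With the geometries unchanged, a better level, ωB97M-V/def2-TZVP, gives this step a reaction energy of -13.8 kcal/mol.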